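Two bonds have to be made in `C1CC1[N+:3](=[CH2:6])[O-:2].C/[CH:8]=[CH:1]/C=O>>C[C@H:8]1[CH2:6][N:3](C2CC2)[O:2][C@@H:1]1C=O`: C6-C8 and O2-C1. No bond has to be broken outright, though two bonds change in order.

As drawn, from left to right, this step is a 1,3-dipolar cycloaddition of a nitrone to an alkene.

The nitrone, `[CH2:6]=[N+:3]([O-:2])C1CC1`, supplies a three-atom unit: C6, N3 and O2. C6 is a methylene end, with two hydrogens and no other substituent. N3 carries the formal positive charge and a cyclopropyl group, a three-membered carbon ring attached to nitrogen through one of its carbons. O2 carries the formal negative charge and no further group.

The alkene, `C/[CH:8]=[CH:1]/C=O`, supplies C8 and C1, and its double bond is drawn trans. C8 bears a methyl group and one hydrogen. C1 bears one hydrogen and an aldehyde group, whose carbonyl carbon is attached directly to C1. The two ends of the alkene therefore differ: one carries a methyl group, the other a carbonyl group.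

The pairing as drawn joins the methylene end of the nitrone to the methyl-bearing carbon through C6-C8, and the oxygen of the nitrone to the aldehyde-bearing carbon through O2-C1. In the same step, C6-N3 drops to a single bond and C8-C1 drops to a single bond. N3-O2 is drawn as a single bond on both sides of the arrow, and the formal charges on N3 and O2 are gone from the drawing of the product.

That product, `C[C@H:8]1[CH2:6][N:3](C2CC2)[O:2][C@@H:1]1C=O`, contains a five-membered ring of C8, C6, N3, O2 and C1. Nitrogen keeps its cyclopropyl group, C8 keeps its methyl group and C1 keeps its aldehyde group. C8 and C1 are both drawn as stereocentres.

The saddle point studied here is the exo one, with the aldehyde group s-cis, and at it the reacting atoms form a ring of five atoms. The path was followed from this saddle point down to both ends.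

A bond's progress is the share made of its change in Wiberg bond order from end to end of the path; the energies, electronic, in the gas phase, at B3LYP-D3(BJ)/def2-SVP, count from the complex of the two partners. The barrier comes to 11.8 kcal/mol, the reaction energy to -12.6 kcal/mol. The saddle point in numbers: C6-C8 1.95 Å (bond order 0.51) and O2-C1 2.42 Å (bond order 0.23). There the two forming bonds have come 37% of their way on the mean; in its class, 415 steps computed alike, the median is 39% and eight of ten lie between 30% and 42%: this step lies inside that span. Up to a reaction energy of -20.9 kcal/mol, their median, these steps make up the more downhill half, with saddle points at a median of 37%; the other half at 41%: in this class the bonds have come less far at the saddle points of the more downhill steps; this step is of the less downhill half. Its class beside two others computed alike, in the order of their median reaction energies; each gives that median and the median of how far the bonds have come at the saddle points: 120 steps of the kind an epoxidation of an alkene by a peracid (the Prilezhaev reaction): -52.6 kcal/mol, 28%; this step's own class, 415 steps: -20.9 kcal/mol, 39%; 67 steps of the kind a [1,7]-sigmatropic hydrogen shift: -3.7 kcal/mol, 49%.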